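`C[C:1](C)([C:3]#[CH:5])[O:6][S@@:4](=O)c1ccc([N+](=O)[O-])cc1`

Two methyl groups sit on C1, and a benzene ring with a para nitro group sits on S4, in the step `C[C:1](C)([C:3]#[CH:5])[O:6][S@@:4](=O)c1ccc([N+](=O)[O-])cc1>>C[C:1](C)=[C:3]=[CH:5][S@:4](=O)(c1ccc([N+](=O)[O-])cc1)=[O:6]`.

As drawn, from left to right, this step is a [2,3] rearrangement of a propargyl sulfinate to an allenyl sulfone.

What is the molecule on the left? It is the sulfinate. S4 bears the benzene ring, a doubly bonded oxygen and O6, and its configuration is drawn as defined. O6 links S4 to C1, and C1 also bears C3. C3 and C5 share a triple bond at the end of the chain, and C5 carries one hydrogen.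

What is the molecule on the right? It is the sulfone. S4 bears the benzene ring and two doubly bonded oxygens, one of them O6, and its fourth neighbour is C5. C5 carries its hydrogen and is double-bonded to C3, and C3 is double-bonded to C1, so three carbons form a chain of two adjacent double bonds.

Which bonds are new and which are gone? C5-S4 forms as a new bond, and C1-O6 breaks.

What of the bonds between the atoms that stay linked? C1-C3 rises to a double bond, and O6-S4 rises to a double bond. C3-C5 is drawn triple on the left and double on the right.

How many neighbours do the reacting atoms have on each side? S4 has three on the left and four on the right, C5 has two and three, and C1 has four and three.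

Each reaction energy is taken between the reactant and the product, each at its lowest located minimum; the energies are electronic, in the gas phase; both levels are run on one set of geometries, from B3LYP-D3(BJ)/def2-SVP.

For this step the calculation gives a reaction energy of -10.8 kcal/mol at M06-2X/def2-TZVP and of -12.9 kcal/mol at ωB97M-V/def2-TZVP, a shift of -2.1 kcal/mol.

For this class (78 counted steps), the median shift is -3.1 kcal/mol, with eight of ten between -3.6 kcal/mol and -2.5 kcal/mol; this step is among those counted and lies over that span.

Given a further step of the class, the estimate of the reaction energy at ωB97M-V/def2-TZVP is the value at M06-2X/def2-TZVP less 3.1 kcal/mol, allowing 0.6 kcal/mol, as far as that span reaches from the median; such a margin covers the move from one level to the other and says nothing of the error left at the second.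

This step by the rule: -10.8 kcal/mol less 3.1 kcal/mol comes to -13.9 kcal/mol; the calculation at ωB97M-V/def2-TZVP has -12.9 kcal/mol, a gap of 1.0 kcal/mol, outside the margin.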